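`Fc1cc(F)cc([C@@H:8]([CH:7]=[CH2:1])[S:3][C:6]#[N:2])c1`

Trust nothing yet except the drawing. C8 carries a hydrogen, the difluorophenyl ring, the vinyl unit C7 and C1, and the sulfur S3 of a thiocyanate group, in which C6 stands between S3 and N2, with a triple bond from C6 to N2. The step as drawn is `Fc1cc(F)cc([C@@H:8]([CH:7]=[CH2:1])[S:3][C:6]#[N:2])c1>>Fc1cc(F)cc(/[CH:8]=[CH:7]/[CH2:1][N:2]=[C:6]=[S:3])c1`. As drawn, from left to right, this step is a [3,3]-sigmatropic rearrangement of an allylic cyanate or thiocyanate to an isocyanate or isothiocyanate.

What must change? N2-C1 forms and S3-C8 breaks, C8-C7 rises to a double bond, C7-C1 drops to a single bond, C6-N2 drops to a double bond, and C6-S3 rises to a double bond.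

What might one expect from the drawing alone? The forecaster pictured C8, C7, C1, N2, C6 and S3 in one cyclic arrangement, and it expected a single transition state with no intermediate on either side. The forecaster expected S3-C8 to change first because that bond would be allylic, benzylic and intrinsically weak, and it thought the methylene end at C1 would be no especially activated partner for N2. The forecaster reasoned that the new C8-C7 double bond would be conjugated with the ring and that an isothiocyanate should be the more stable isomer. It concluded that a downhill step should have an early transition state. The forecaster thought benzylic activation should lower the barrier, while the fluorines would slightly counteract that.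

Now the path itself. What follows is electronic energy at B3LYP-D3(BJ)/def2-SVP in the gas phase, with each barrier counted from the minimum at the reactant end of the path, wherever nothing else is named. Also, the bond orders are of Wiberg's kind, in the IAO basis.

Where do N2-C1 and S3-C8 stand on the climb? The point at 25% of the stretch of the path in which the bonds change has an electronic energy at B3LYP-D3(BJ)/def2-SVP in the gas phase of 9.8 kcal/mol above the minimum at the reactant end of the path, with 2.63 Å for N2-C1 (bond order 0.07), 2.35 Å for S3-C8 (0.54).

Where does the transition state lie? The transition state is reached at 49% of the stretch of the path in which the bonds change. As to its character, the blind forecast that the transition state would be early does not hold: judged by how far the bond changes have come at the transition state, 46% on average (under 40% early, over 60% late), the transition state is central; the per cent of the stretch says where it lies on the way, which is another measure.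

How high is that top? Computed, the climb comes out as a 22.8 kcal/mol barrier in electronic energy above the minimum at the reactant end of the path at ωB97M-V/def2-TZVP//B3LYP-D3(BJ)/def2-SVP in the gas phase. Beside it stands a 12.4 kcal/mol barrier in electronic energy above the minimum at the reactant end of the path at B3LYP-D3(BJ)/def2-SVP in the gas phase. The blind forecast of 24.0 kcal/mol for the barrier in electronic energy above the minimum at the reactant end of the path at B3LYP-D3(BJ)/def2-SVP in the gas phase came out 11.6 kcal/mol too high.

Do the two drawn bonds change together, or one after the other? S3-C8 is half changed at 34% of the stretch of the path in which the bonds change, and N2-C1 is half changed at 64% of that stretch. At the transition state, N2-C1 is less advanced than S3-C8. Regarding the sequence, the blind forecast that S3-C8 would change before N2-C1 along the path holds: along the path S3-C8 changes before N2-C1.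

What do N2-C1 and S3-C8 look like at the close of the stretch? The point at 100% of the stretch of the path in which the bonds change has an electronic energy at B3LYP-D3(BJ)/def2-SVP in the gas phase of 6.7 kcal/mol below the minimum at the reactant end of the path, with 1.50 Å for N2-C1 (bond order 0.91), 3.13 Å for S3-C8 (0.02). At 100% of that stretch the path is not yet at its end: the energy there lies 9.8 kcal/mol above the minimum at the product end of the path. The calculation gives a reaction energy of -16.5 kcal/mol in electronic energy between the minima at the two ends of the path at B3LYP-D3(BJ)/def2-SVP in the gas phase.

And how many stages does the whole path have? The blind forecast that the path would run in one stage holds: the path runs in one stage. B3LYP-D3(BJ)/def2-SVP puts this step's reaction energy too low: on the same geometries ωB97M-V/def2-TZVP gives -7.4 kcal/mol.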